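First thought on seeing the structures: count the charges in `c1c(ccc([N+](=O)[O-])c1)-n1c(=O)n2cnc(c2[n:3][n:1]1)C(=O)N.[CH2:6](C=C)[Br:8]>>C=C[CH2:6][n+:3]1c2c(ncn2c(n(-c2ccc(cc2)[N+]([O-])=O)[n:1]1)=O)C(N)=O.[Br-:8]`. The change drawn is a halide displacement at carbon by a pyridine-type nitrogen. Two bonds change as drawn: N3-C6 forms and C6-Br8 breaks.

The forecaster thought of charge: two neutral partners would become a cation and a bromide anion, and it reasoned that such a separation would be costly. It judged N3 a poor nucleophile. It reasoned that the lone pair would sit in the plane of an electron-poor fused ring. The carbonyl group and the carboxamide were thought to weaken it further. The para-nitrophenyl group on the ring nitrogen beyond N1 should drain more density and should destabilise positive charge on the ring. The barrier should then exceed that of a simple pyridine-type nitrogen attacking a small alkyl bromide. The allyl group should offset some of this by overlap of its pi system with the reacting carbon. The large dipole of the substrate might help with the separating charge as well. The forecaster concluded that the offset would be partial.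

Next the forecaster pictured the saddle point. It expected the carbon-bromine bond to be strongly stretched. It reasoned that a weak nucleophile would need close approach before it could bind, and it expected the forming bond to remain beyond its final length.

I stop there and turn to the calculation. Both energies and geometries were computed with OrbMol v2, a neural network potential. Barriers start from the two partners' complex, as gas-phase electronic energy, if nothing else is said.

How high is the step? I take the height before anything else. The climb comes out as a 48.3 kcal/mol barrier. The blind forecast of 33.0 kcal/mol for the barrier lies 15.3 kcal/mol under the calculated value. The barrier rests on a single initial conformer.

I want the angle at C6 next. The optimised structure has N3-C6-Br8 at 170° in the transition structure.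

The forming bond comes now. The product has N3-C6 at 1.47 Å at the product end. The saddle point has N3-C6 at 1.71 Å at the saddle. The guess of 1.98 Å for N3-C6 is 0.27 Å longer than the calculated value.

The charges and the Wiberg bond orders are those of GFN2-xTB. With those two measures I go on. The transition state carries N3-C6 with a bond order of 0.71 at the transition state and C6-Br8 with a bond order of 0.10. N1 is bonded to N3 in the ring, so I check that bond too. I note N1-N3 with a bond order of 1.40.

Now the charge on the two partners. The substrate has given up charge at the transition state, and the allyl bromide has taken up charge at the transition state.

One bond remains: the carbon-bromine bond. The reactant has C6-Br8 of length 1.96 Å at the start of the path. The saddle point has C6-Br8 at 2.77 Å at the transition state. The guess of 2.55 Å for C6-Br8 is 0.22 Å shorter than the calculated value. The potential was fitted to ωB97M-V/def2-TZVPD.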